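`CC(=O)N1[CH2:3][CH:1]=[C:4](C(F)F)[CH2:7]1`

What is the barrier of this step, and which quantities does that one word cover? The ring nitrogen carries the acetyl group and is bonded to C3 and C7, which bear H3 and H7. C4, next to C7, carries the difluoromethyl group and is double-bonded to C1, and C1 is bonded to C3. The step as drawn is `CC(=O)N1[CH2:3][CH:1]=[C:4](C(F)F)[CH2:7]1>>CC(=O)n1[cH:3][cH:1][c:4](C(F)F)[cH:7]1.[H][H]`. As drawn, from left to right, this step is a loss of dihydrogen from a five-membered ring (a 1,4-elimination across the ring). The new bond is H3-H7, and H3-C3 and C7-H7 break.

From the structures one would expect H3 and H7 to approach one another across the ring as H3-C3 and C7-H7 stretch. The forecaster reasoned that this cramped arrangement with poor orbital alignment would be costly. It expected the acetyl group to raise the barrier somewhat by drawing electron density from the ring nitrogen. The difluoromethyl group should have only a small effect on the barrier. The forecaster reasoned that the stabilised product ring and the new H3-H7 bond should make the step exothermic. It thought the loss of two strong bonds to hydrogen would offset part of that gain.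

Unless something else is named, an energy here is an electronic energy at ωB97M-V/def2-TZVP on geometries from B3LYP-D3(BJ)/def2-SVP in the gas phase and a barrier is counted from the reactant at its lowest located minimum. For this saddle point the calculation gives a barrier of 61.2 kcal/mol above the reactant at its lowest located minimum, in electronic energy at ωB97M-V/def2-TZVP//B3LYP-D3(BJ)/def2-SVP in the gas phase. As to the climb itself, the blind forecast of 75.0 kcal/mol for the barrier in electronic energy above the reactant at its lowest located minimum at ωB97M-V/def2-TZVP//B3LYP-D3(BJ)/def2-SVP in the gas phase proved 13.8 kcal/mol too high.

Zero-point energy comes next, with a barrier of 56.2 kcal/mol above the reactant at its lowest located minimum, in electronic energy with zero-point energy at ωB97M-V/def2-TZVP//B3LYP-D3(BJ)/def2-SVP in the gas phase. Enthalpy brings a barrier of 55.8 kcal/mol above the reactant at its lowest located minimum, in enthalpy at ωB97M-V/def2-TZVP//B3LYP-D3(BJ)/def2-SVP in the gas phase. The free energy of activation is the free energy of the saddle point minus that of the reactant. The harmonic treatment arrives at a barrier of 56.4 kcal/mol above the reactant at its lowest located minimum, in free energy (harmonic, 1 atm) at ωB97M-V/def2-TZVP//B3LYP-D3(BJ)/def2-SVP in the gas phase. A change of standard state brings a barrier of 56.4 kcal/mol above the reactant at its lowest located minimum, in free energy (harmonic, 1 M) at ωB97M-V/def2-TZVP//B3LYP-D3(BJ)/def2-SVP in the gas phase. The treatment of low modes yields a barrier of 56.5 kcal/mol above the reactant at its lowest located minimum, in free energy (low modes after Grimme, 1 atm) at ωB97M-V/def2-TZVP//B3LYP-D3(BJ)/def2-SVP in the gas phase. Its counterpart at the other standard state is a barrier of 56.5 kcal/mol above the reactant at its lowest located minimum, in free energy (low modes after Grimme, 1 M) at ωB97M-V/def2-TZVP//B3LYP-D3(BJ)/def2-SVP in the gas phase. For comparison, going from electronic energy to free energy (harmonic, 1 atm) at B3LYP-D3(BJ)/def2-SVP in the gas phase lowers the barrier, counted from the reactant at its lowest located minimum, by 4.8 kcal/mol.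

Now the structures stay and the method changes: one set of structures, the saddle point and the minima on both sides as optimised at B3LYP-D3(BJ)/def2-SVP, gives a barrier in electronic energy above the reactant at its lowest located minimum in the gas phase of 58.5 kcal/mol at B3LYP-D3(BJ)/def2-SVP, 63.2 kcal/mol at B3LYP/6-31G(d), 59.4 kcal/mol at B3LYP-D3(BJ)/def2-TZVP, 62.5 kcal/mol at M06-2X/def2-TZVP and 61.2 kcal/mol at ωB97M-V/def2-TZVP. Taken singly, with B3LYP-D3(BJ)/def2-SVP as the reference, B3LYP/6-31G(d)//B3LYP-D3(BJ)/def2-SVP gives a barrier, counted from the reactant at its lowest located minimum, that is 4.7 kcal/mol higher, in electronic energy in the gas phase. Next, with B3LYP-D3(BJ)/def2-SVP as the reference, M06-2X/def2-TZVP//B3LYP-D3(BJ)/def2-SVP gives a barrier, counted from the reactant at its lowest located minimum, that is 4.0 kcal/mol higher, in electronic energy in the gas phase. The third comparison is this: with B3LYP-D3(BJ)/def2-SVP as the reference, B3LYP-D3(BJ)/def2-TZVP//B3LYP-D3(BJ)/def2-SVP moves the barrier, counted from the reactant at its lowest located minimum, by no more than 0.9 kcal/mol, in electronic energy in the gas phase: the two values count as about the same.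

Solvent comes last, and at B3LYP-D3(BJ)/def2-SVP, in electronic energy, the SMD (solvation model based on density) continuum model of acetonitrile in place of the gas phase moves the barrier, counted from the reactant at its lowest located minimum, by 0.6 kcal/mol: the two values count as about the same. For the other medium, at B3LYP-D3(BJ)/def2-SVP, in electronic energy, the SMD (solvation model based on density) continuum model of toluene in place of the gas phase moves the barrier, counted from the reactant at its lowest located minimum, by 0.5 kcal/mol: the two values count as about the same. With its second model, at B3LYP-D3(BJ)/def2-SVP, in electronic energy, a conductor-like polarizable continuum model of toluene in place of the gas phase moves the barrier, counted from the reactant at its lowest located minimum, by 0.5 kcal/mol: the two values count as about the same.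

The step ends on a reaction energy that comes to 16.5 kcal/mol between the minima at the two ends of the path, in electronic energy at ωB97M-V/def2-TZVP//B3LYP-D3(BJ)/def2-SVP in the gas phase. The same path shows a reaction energy that comes to 14.2 kcal/mol between the minima at the two ends of the path, in electronic energy at B3LYP-D3(BJ)/def2-SVP in the gas phase. The calculation also finds a reaction energy that comes to 17.2 kcal/mol between the separate, relaxed molecules of the two sides, in electronic energy at ωB97M-V/def2-TZVP//B3LYP-D3(BJ)/def2-SVP in the gas phase. The blind forecast of -12.0 kcal/mol for the reaction energy in electronic energy between the separate, relaxed molecules of the two sides at ωB97M-V/def2-TZVP//B3LYP-D3(BJ)/def2-SVP in the gas phase proved 29.2 kcal/mol too low.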